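Which groups sit on the reacting atoms of this ring, and which bonds are made and lost when dihydrogen leaves it?

The groups can be read straight from the drawing: `O=C(C(F)(F)F)[C@H:5]1[CH:7]=[CH:1][CH2:11][CH:10]=[CH:4]1>>O=C(C(F)(F)F)[c:5]1[cH:7][cH:1][cH:11][cH:10][cH:4]1.[H][H]`. The step drawn here, read from left to right, is a loss of dihydrogen from a cyclohexa-1,4-diene to an arene.

The left side is one molecule, built on a six-membered carbon ring. C5 bears the hydrogen H5 and a trifluoroacetyl group, that is, a carbonyl carbon carrying a trifluoromethyl group. C11 lies across the ring, reached from C5 through C7 and C1 on one side and through C4 and C10 on the other. It bears H11 and a second hydrogen, and no other group. C7-C1 and C10-C4 are the two double bonds of this ring, and each of C7, C1, C10 and C4 carries one hydrogen.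

The right side holds two molecules. One is dihydrogen, made of H5 and H11. The other is a ketone whose carbonyl carbon joins a trifluoromethyl group to a benzene ring at C5. The new bond is H5-H11. C5-H5 breaks, and C11-H11 breaks. C5-C7, C5-C4, C1-C11 and C11-C10 gain double-bond character in the drawn arene ring.

The energies are electronic, in the gas phase; both levels are run on one set of geometries, from B3LYP-D3(BJ)/def2-SVP; by reaction energy is meant the difference between the separate, relaxed molecules of the two sides. For this step the calculation gives a reaction energy of -6.9 kcal/mol at B3LYP-D3(BJ)/def2-SVP and of -8.6 kcal/mol at B3LYP-D3(BJ)/def2-TZVP: the reaction energy shifts by -1.7 kcal/mol. For this class (117 counted steps), the median shift is -1.9 kcal/mol, with eight of ten between -2.1 kcal/mol and -1.6 kcal/mol; among those counted, this step lies inside that span. As to a further step of the class, the class's rule gives that step's reaction energy at B3LYP-D3(BJ)/def2-TZVP as the one at B3LYP-D3(BJ)/def2-SVP less 1.9 kcal/mol, usually to within 0.3 kcal/mol (how far that span reaches from its median); the margin tells how well the one level can stand in for the other in this class, not how accurate either is. Applied to this step, the rule turns -6.9 kcal/mol into -8.8 kcal/mol (less 1.9 kcal/mol); at B3LYP-D3(BJ)/def2-TZVP the calculation gives -8.6 kcal/mol; the difference, 0.2 kcal/mol, is inside the margin.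

How often such an estimate holds was counted on some computed cases of the class; for further cases it may hold less often.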